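The step to think through is drawn as `CCC[C:5]#[N+:3][CH-:2]/[C:6](C1CC1)=[N:4]/C>>CCC[c:5]1[n:3][cH:2][c:6](C2CC2)[n:4]1C`. Read the left side atom by atom. C5 carries a propyl group and is triply bonded to N3, which bears the formal positive charge. N3 is joined to C2, a carbon with one hydrogen and the formal negative charge. C2 is bonded to C6, which carries a cyclopropyl group and is doubly bonded to N4, and N4 carries a methyl group. As drawn, from left to right, this step is a ring closure of a C-imidoyl nitrile ylide to an imidazole. On the right, the two ends of that chain, C5 and N4, are bonded to each other. The product holds a five-membered ring. C5-N4 forms, and the drawing has no bond that breaks.

What has to be known, then? How far apart do C5 and N4 stand at the transition state? How much of the new bond exists there? What has happened by then to the bonds along the chain? Has charge passed between the two ends?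

Start with the distance. The calculation places C5-N4 at 2.65 Å at the transition state, and the finished ring has C5-N4 at 1.38 Å at the product end of the path. The next thing to ask for is the bond order. Here by bond order is meant the Wiberg bond order in the IAO basis, by charge the IAO charge, at B3LYP-D3(BJ)/def2-SVP. The optimised structure shows C5-N4 with a bond order of 0.16 at the transition state, and C5-N4 has made 8% of its change in bond order. Along the chain the same structure has C5-N3 with a bond order of 2.08, C6-N4 with a bond order of 1.69 and C2-C6 with a bond order of 1.14.

Now the charges at the two ends. The nitrogen end shows N4 with a charge of -0.34 e at the reactant end of the path and N4 with a charge of -0.34 e at the transition state. The carbon end shows C5 with a charge of 0.02 e at the reactant end of the path and C5 with a charge of 0.08 e at the transition state.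

Where between reactant and product does this structure lie? The saddle point is early.

How high is the climb to it? Unless the sentence names something else, read every energy as enthalpy at M06-2X/def2-TZVP on geometries from B3LYP-D3(BJ)/def2-SVP in the gas phase and every barrier as measured from the minimum at the reactant end of the path. Does one method alone carry the answer? One set of structures, the saddle point and the minima on both sides as optimised at B3LYP-D3(BJ)/def2-SVP, gives a barrier in enthalpy above the minimum at the reactant end of the path in the gas phase of 1.4 kcal/mol at B3LYP-D3(BJ)/def2-SVP, 2.1 kcal/mol at B3LYP/6-31G(d), 1.4 kcal/mol at M06-2X/6-311+G(d,p), 1.4 kcal/mol at PBE0-D3(BJ)/def2-SVP and 1.7 kcal/mol at M06-2X/def2-TZVP. And with a continuum around the molecule? Going from the gas phase to the SMD (solvation model based on density) continuum model of acetonitrile at B3LYP-D3(BJ)/def2-SVP, in electronic energy, moves the barrier, counted from the reactant at its lowest located minimum, by 0.9 kcal/mol: the two values count as about the same.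

Where does the step end? The calculation arrives at a reaction energy that comes to -63.9 kcal/mol between the minima at the two ends of the path, in enthalpy at M06-2X/def2-TZVP//B3LYP-D3(BJ)/def2-SVP in the gas phase.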